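`CO/[CH:4]=[CH:2]/COC/[CH:3]=[CH:1]/[CH:8]=[CH2:7]`

C7-C4 and C3-C2 are the two bonds at issue in `CO/[CH:4]=[CH:2]/COC/[CH:3]=[CH:1]/[CH:8]=[CH2:7]>>CO[C@@H:4]1[CH2:7][CH:8]=[CH:1][C@@H:3]2COC[C@H:2]21`, and both are new on the product side. As drawn, from left to right, this step is an intramolecular Diels-Alder reaction. No bond is lost outright: C4-C2 drops to a single bond, C7-C8 drops to a single bond, C1-C3 drops to a single bond, and C8-C1 rises to a double bond. The reactant is an open-chain ether whose oxygen links two methylene groups, one bonded to C2 and the other to C3. C2 is doubly bonded to C4, and C4 carries a methoxy group and one hydrogen. The diene runs over C3, C1, C8 and C7, with C3 doubly bonded to C1 and C8 doubly bonded to C7, and C7 is its methylene end. The product is a bicyclic ether. Its six-membered carbocycle consists of C4, C7, C8, C1, C3 and C2, and it is fused at C3-C2 to a five-membered ring that holds the ether oxygen. In this product the methoxy-bearing C4 is bonded to C7 and C2, and C4, C3 and C2 are stereocentres, each with one hydrogen. All energies are electronic energies in the gas phase; the geometries come from B3LYP-D3(BJ)/def2-SVP and stay the same at both levels; by reaction energy is meant the difference between the reactant and the product, each at its lowest located minimum. For this step the calculation gives a reaction energy of -28.9 kcal/mol at B3LYP-D3(BJ)/def2-SVP and of -34.2 kcal/mol at ωB97M-V/def2-TZVP; that is a shift of -5.3 kcal/mol. For this class (360 counted steps), the shift has its median at -3.7 kcal/mol; -4.9 kcal/mol to -2.0 kcal/mol holds eight of ten; this step is among those counted and lies under that span. With a further step of this class in hand, take 3.7 kcal/mol off its reaction energy at B3LYP-D3(BJ)/def2-SVP to estimate the one at ωB97M-V/def2-TZVP, give or take 1.7 kcal/mol, as far as that span reaches from the median; the margin is on the shift between the two levels alone, not on how accurate either level is. Applied to this step, the rule turns -28.9 kcal/mol into -32.6 kcal/mol (less 3.7 kcal/mol), where ωB97M-V/def2-TZVP gives -34.2 kcal/mol; the two values lie 1.6 kcal/mol apart, inside the margin; since the margin is the span's longer side, a step beyond the end nearer the median can still lie inside it.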